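`CC(=O)[C:8]#[N+:2][O-:6].C/[CH:4]=[N:5]/C`

Two bonds have to form, C8-N5 and O6-C4, in `CC(=O)[C:8]#[N+:2][O-:6].C/[CH:4]=[N:5]/C>>CC(=O)[C:8]1=[N:2][O:6][C@H:4](C)[N:5]1C`. No bond is drawn as breaking outright. N5-C4 drops to a single bond, and C8-N2 drops to a double bond. N2-O6 is drawn single on both sides, so only the calculation can say what happens to it. The product holds a ring of five atoms: C8, N2, O6, C4 and N5.

The step drawn here, read from left to right, is a 1,3-dipolar cycloaddition of a nitrile oxide to an imine.

Partner A is `CC(=O)[C:8]#[N+:2][O-:6]`, which bears N2, O6 and C8, and partner B is `C/[CH:4]=[N:5]/C`, which bears C4 and N5. Partner A carries a formal plus on N2 and a formal minus on O6, and the acetyl group sits on C8, the carbon that has to bond to N5. In partner B, C4 and N5 each carry one methyl group. Questions to keep open: do the two new bonds grow at one pace? Which partner gives electrons? Which one pays for the bending? How high is the pass, and where does the step end?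

Start at the saddle point, which has a single imaginary frequency of 364i cm-1 and lengths of 2.00 Å for C8-N5 and 2.59 Å for O6-C4 at the transition state. For comparison, the product has C8-N5 measuring 1.40 Å at the product end of the path and O6-C4 measuring 1.43 Å. Now a definition for the notes: by bond order is meant the Wiberg bond order in the IAO basis, by charge the IAO charge, at B3LYP-D3(BJ)/def2-SVP. How far has each new bond come? C8-N5 has made 32% of its change in bond order at the transition state, and O6-C4 has made 12% of its change in bond order. For the bonds already in place, the saddle point has a C8-N2 bond order of 1.99, an N5-C4 bond order of 1.74 and an N2-O6 bond order of 1.43. Where on the path does this point lie? On average the two forming bonds stand at 22% of their change in bond order, and the transition state is early. As for the sequence, along the path C8-N5 changes before O6-C4, and the path runs in two stages through a single transition state, with no minimum between them.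

Next, the electrons. Looking at the frontier orbitals, the gap from the HOMO of partner A to the LUMO of partner B at B3LYP-D3(BJ)/def2-SVP, 7.7 eV, is larger than the gap from the HOMO of partner B to the LUMO of partner A at B3LYP-D3(BJ)/def2-SVP, 4.4 eV. On the imine nitrogen N5, the calculation has a charge of -0.29 e on N5 at the reactant end of the path and a charge of -0.21 e on N5 at the transition state.

Energies come next. What follows is free energy (harmonic, 1 atm) at ωB97M-V/def2-TZVP on geometries from B3LYP-D3(BJ)/def2-SVP in the gas phase wherever nothing else is named, with each barrier counted from the separated molecules. On the bending question, the electronic distortion energy of partner A at B3LYP-D3(BJ)/def2-SVP in the gas phase, 18.7 kcal/mol, is larger than that of partner B, 1.0 kcal/mol. The two bent partners then meet with an electronic interaction energy of -15.5 kcal/mol between the two distorted partners at the transition state at B3LYP-D3(BJ)/def2-SVP in the gas phase. How high is the pass? The calculation gives a 22.3 kcal/mol barrier in free energy (harmonic, 1 atm) above the separated molecules at ωB97M-V/def2-TZVP//B3LYP-D3(BJ)/def2-SVP in the gas phase. And the end of the step? It lies at a reaction energy of -31.5 kcal/mol in free energy (harmonic, 1 atm) between the separate, relaxed molecules of the two sides at ωB97M-V/def2-TZVP//B3LYP-D3(BJ)/def2-SVP in the gas phase.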